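Bonds to make in `COC(=O)[CH:4]=[N+:3]=[N-:8].c1cc(C[C:2]#[CH:5])co1>>COC(=O)[C@@H:4]1[N:3]=[N:8][CH:5]=[C:2]1Cc1ccoc1`: C4-C2, from the diazo carbon to the substituted alkyne carbon, and N8-C5, from the end nitrogen to the alkyne carbon that bears hydrogen; no bond breaks. Note to self on the first molecule: it is methyl diazoacetate. C4 carries one hydrogen and the methyl ester group, whose carbonyl carbon is bonded straight to C4. N3 is the central nitrogen, with the formal plus charge, and N8 is the end nitrogen, with the formal minus charge. The second molecule is an alkyne with a furan attached through a methylene group. C5 is the alkyne's end carbon and has one hydrogen on it. C2 is the inner alkyne carbon and has the methylene group on it. That methylene is bonded to a furan carbon one atom removed from the ring oxygen, with one ring atom of the furan on one side of it and two on the other, up to and including that oxygen's neighbours. Now the changes along the chain: C4-N3 drops to a single bond, and C2-C5 drops from a triple to a double bond. What is new in the product is a five-membered ring of C4, N3, N8, C5 and C2, uncharged, in which C4 now has four single bonds.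

Of this reaction's class 44 reactions are computed by us and summarised on a card (the numbers of one class's reactions, counted together); each is, as drawn, a 1,3-dipolar cycloaddition of a diazo compound to an alkyne; all of them pair a diazo compound with a terminal alkyne; the card takes, of each reaction, the path that bonds the substituted carbon of the alkyne to the carbon end of the dipole. Electronic energies throughout, at ωB97M-V/def2-TZVP//B3LYP-D3(BJ)/def2-SVP in the gas phase; barriers are measured from the separated molecules. 15.3 kcal/mol is the card's median barrier, and 12.3 kcal/mol to 18.8 kcal/mol holds eight of ten of its barriers. For a member left out, the estimate by the others' median lies 2.6 kcal/mol from its calculated barrier on the mean; it comes within two kcal/mol for 55% of the members. This reaction's own estimate, made without it, is 15.0 kcal/mol. The barrier that the calculation finds for this reaction is 18.5 kcal/mol. The range of eight in ten of the card's barriers has this one inside it. The estimate stands 3.5 kcal/mol too low, which is larger than the 2.6 kcal/mol that the card errs by on the mean. At the saddle point, for C4-C2 eight of ten of the card's reactions have 2.24 Å to 2.34 Å, the card estimates 2.27 Å, and the calculation gives 2.24 Å; for N8-C5 eight of ten of the card's reactions have 2.12 Å to 2.33 Å, the card estimates 2.30 Å, and the calculation gives 2.21 Å.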